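The ring of `O=[c:2]1[o:9][n:3][c:8](-[c:1]2ccc(-c3ccccc3Cl)s2)[o:6]1` has five members: C2, O9, N3, C8 and O6. C2 bears a carbonyl oxygen and sits between O9 and O6. N3 is joined to O9 and doubly bonded to C8. C8 carries C1, a carbon of a thiophene ring next to sulfur, and the other carbon next to sulfur bears a chlorophenyl group.

The step as drawn is `O=[c:2]1[o:9][n:3][c:8](-[c:1]2ccc(-c3ccccc3Cl)s2)[o:6]1>>O=[C:2]=[O:9].Clc1ccccc1-c1cc[c:1]([N:3]=[C:8]=[O:6])s1`.

As drawn, from left to right, this step is a loss of carbon dioxide from a dioxazolone to an isocyanate (the Lossen type).

Which bonds must change? C1-N3 forms, while C1-C8, N3-O9 and C2-O6 break. Carbon dioxide leaves with C2 and O9, and N3 comes to stand between C1 and C8 in the isocyanate.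

What would one expect from these structures alone? The forecaster reasoned that N3-O9 should be the weak point of the ring. It reasoned that the loss of carbon dioxide should drive the step and that the thiophene ring should be a good migrating group, so the barrier should be lowered. The forecaster expected the stretching of N3-O9 and C2-O6 to come ahead of the migration. It expected C1 to begin bonding to N3 while its bond to C8 still stood, so C1-N3 should change ahead of C1-C8. The forecaster pictured ring opening and migration as distinct phases of one descent, so the path should run in two stages. The forecaster concluded that the partly stretched N3-O9 bond should govern a transition state in a central position.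

The path can now be followed. Here the level is B3LYP-D3(BJ)/def2-SVP in the gas phase, energies are told in electronic energy and a barrier is measured from the minimum at the reactant end of the path, save where something else is named. Bond orders are Wiberg bond orders in the IAO basis and charges are IAO charges.

The bonds to watch are C1-N3, C1-C8, N3-O9 and C2-O6. Once 1% of the stretch of the path in which the bonds change lies behind, the electronic energy at B3LYP-D3(BJ)/def2-SVP in the gas phase has come to 10.6 kcal/mol above the minimum at the reactant end of the path; C1-N3 measures 2.37 Å (bond order 0.02), C1-C8 measures 1.48 Å (1.03), N3-O9 measures 1.47 Å (0.94), C2-O6 measures 1.50 Å (0.85).

Where does the transition state lie? The transition state comes at 32% of the stretch of the path in which the bonds change. On the position of that saddle point, the blind forecast that the transition state would be central holds: judged by how far the bond changes have come at the transition state, 44% on average (under 40% early, over 60% late), the transition state is central; the per cent of the stretch says where it lies on the way, which is another measure.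

How high is the climb to it? The calculation gives a 43.5 kcal/mol barrier at ωB97M-V/def2-TZVP//B3LYP-D3(BJ)/def2-SVP in the gas phase, in electronic energy, above the minimum at the reactant end of the path. The path's own figure is a 39.8 kcal/mol barrier at B3LYP-D3(BJ)/def2-SVP in the gas phase, in electronic energy, above the minimum at the reactant end of the path. The blind forecast of 30.0 kcal/mol for the barrier in electronic energy above the minimum at the reactant end of the path at B3LYP-D3(BJ)/def2-SVP in the gas phase lies 9.8 kcal/mol under the calculated value.

Do the bonds change together or one after the other? Along the path N3-O9 changes before C1-N3, and along the path C1-C8 lags behind C2-O6. For the pair of bonds at C1, the blind forecast that C1-N3 would change before C1-C8 along the path has the numbers leaning in its favour: they put C1-N3 ahead, though not by enough on every measure for a firm call. As for the shape of the path, the forecast that the path would run in two stages does not hold: along the path the bonds change in one stage.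

What do C1-N3 and C1-C8 look like further on? Once 74% of the stretch of the path in which the bonds change lies behind, the electronic energy at B3LYP-D3(BJ)/def2-SVP in the gas phase has come to 7.0 kcal/mol above the minimum at the reactant end of the path; C1-N3 measures 1.52 Å (bond order 0.83), C1-C8 measures 1.72 Å (0.38), N3-O9 measures 2.58 Å (0.00), C2-O6 measures 2.46 Å (0.02). The point at 74% of that stretch is not the path's end: its energy stands 50.9 kcal/mol above the minimum at the product end of the path. The step has a reaction energy of -43.9 kcal/mol at B3LYP-D3(BJ)/def2-SVP in the gas phase, in electronic energy, between the minima at the two ends of the path.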